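In the reaction `CC(=O)/[CH:8]=[N+:1](\C)[CH2-:3].C[CH:6]=[CH2:5]>>CC(=O)[C@@H:8]1[N:1](C)[CH2:3][C@H:6](C)[CH2:5]1`, an acetyl group and one hydrogen sit on C8, a methyl group sits on N1, and C3 is a methylene end with two hydrogens; in the alkene, C6 bears a methyl group and one hydrogen, and C5 is a terminal methylene carbon. As drawn, from left to right, this step is a 1,3-dipolar cycloaddition of an azomethine ylide to an alkene. The ylide `[CH2-:3]/[N+:1](C)=[CH:8]/C(C)=O` is a chain of three atoms, C8, N1 and C3: N1 has a formal positive charge and a double bond to C8, and C3 has a formal negative charge. The alkene `[CH2:5]=[CH:6]C` supplies C5 and C6, joined by a double bond. Two bonds form: C8-C5 joins the acetyl-bearing end of the ylide to the methylene carbon of the alkene, and C3-C6 joins the methylene end of the ylide to the methyl-bearing carbon. C5-C6 and N1-C8 each drop to a single bond. The new bonds close the five-membered ring of `CC(=O)[C@H:8]1[CH2:5][C@@H:6](C)[CH2:3][N:1]1C`, in which N1 is an uncharged amine nitrogen and C8 and C6 are stereocentres. The calculated transition state is endo, with the acetyl carbonyl group s-cis to the N1-C8 double bond.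

Measured from the separated molecules, the two barriers share one level, B3LYP-D3(BJ)/def2-SVP, which also gave geometries and harmonic frequencies; each gas counts as ideal, 1 atm, 298.15 K; in this class two molecules meet at the saddle point. To the electronic barrier are added the changes in zero-point energy and thermal enthalpy and the entropy term, which is minus the temperature times the change in entropy. This step shows 2.3 kcal/mol as electronic barrier and 16.0 kcal/mol in free energy, hence a correction of +13.7 kcal/mol. Two molecules become one unit at the saddle point, so free motion turns into vibration: the entropy term alone comes to +12.7 kcal/mol. +14.3 kcal/mol is the median correction over 170 of the class's steps, and +13.3 kcal/mol to +15.2 kcal/mol holds four in five of them; the step told here lies inside that range. On a further step of the class add 14.3 kcal/mol to the electronic barrier and keep a margin of 1.0 kcal/mol: that held in at least four of five counted steps. On this step the rule predicts 16.6 kcal/mol, the calculation finds 16.0 kcal/mol, 0.6 kcal/mol away, inside the margin.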